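Start with the drawing, everyone, and keep it in front of you: `FC(F)(F)O/[CH:1]=[CH:9]/[CH2:4][SiH3:2]>>FC(F)(F)O[C@H:1]([CH:9]=[CH2:4])[SiH3:2]`. Take the left-hand structure atom by atom. C1 carries one hydrogen and the oxygen of the trifluoromethoxy group, with its three fluorines on the carbon beyond that oxygen. C1 is doubly bonded to C9, which bears one hydrogen. C9 is joined to C4, a methylene carbon, and C4 holds Si2, a silicon with three hydrogens of its own. Now read the right-hand structure. Si2 stands on C1, right next to the oxygen, and C4 is the terminal methylene of a vinyl group. C1 now has four different neighbours: hydrogen, the oxygen, C9 and Si2. The drawing gives it one definite configuration.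

As drawn, from left to right, this step is a 1,3-silyl shift of an allylsilane.

You can name the bonds that change from the drawing alone. Si2-C1 forms and Si2-C4 breaks. C9-C1 drops to a single bond, and C4-C9 rises to a double bond. Notice the chain of three carbons, C1, C9 and C4: Si2 has to travel from one end of that chain to the other.

Now we follow the path, and for that you need the ground rules. Barriers are counted from the minimum at the reactant end of the path; unless something else is named they are given in electronic energy, in the gas phase, at B3LYP-D3(BJ)/def2-SVP. The bond orders are of Wiberg's kind, in the IAO basis.

Keep your eye on the two silicon bonds, Si2-C1 and Si2-C4. At 27% of the stretch of the path in which the bonds change the electronic energy at B3LYP-D3(BJ)/def2-SVP in the gas phase is 40.6 kcal/mol above the minimum at the reactant end of the path, with Si2-C1 at 2.53 Å (bond order 0.08), Si2-C4 at 2.12 Å (0.64).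

Where does the transition state lie? The transition state comes at 52% of the stretch of the path in which the bonds change. Judged by how far the bond changes have come at the transition state, 52% on average (under 40% early, over 60% late), the transition state is central; the per cent of the stretch says where it lies on the way, which is another measure.

And what do Si2-C1 and Si2-C4 look like at that summit? At 52% of the stretch of the path in which the bonds change the electronic energy at B3LYP-D3(BJ)/def2-SVP in the gas phase is 53.7 kcal/mol above the minimum at the reactant end of the path, with Si2-C1 at 2.31 Å (bond order 0.26), Si2-C4 at 2.36 Å (0.24).

How high is the barrier? Here you meet a barrier in electronic energy above the minimum at the reactant end of the path at B3LYP-D3(BJ)/def2-SVP in the gas phase that comes to 53.7 kcal/mol. Beside it stands a barrier in electronic energy above the minimum at the reactant end of the path at ωB97M-V/def2-TZVP//B3LYP-D3(BJ)/def2-SVP in the gas phase that comes to 52.0 kcal/mol.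

Now go on toward the right-hand structure. Look again at Si2-C1 and Si2-C4. At 99% of the stretch of the path in which the bonds change the electronic energy at B3LYP-D3(BJ)/def2-SVP in the gas phase is 25.1 kcal/mol above the minimum at the reactant end of the path, with Si2-C1 at 1.98 Å (bond order 0.79), Si2-C4 at 2.78 Å (0.05). The point at 99% of that stretch is not the path's end: its energy stands 19.9 kcal/mol above the minimum at the product end of the path. The calculation gives a reaction energy in electronic energy between the minima at the two ends of the path at B3LYP-D3(BJ)/def2-SVP in the gas phase that comes to 5.2 kcal/mol.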